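`COC(=O)c1ccc([S@:2]([CH2:6][CH:1]=[CH2:7])=[O:4])cc1`

Both reactions share one reacting core. A sulfur atom, S2, is double-bonded to the oxygen O4 and carries a three-carbon chain through C6, with a double bond between C1 and C7 at the chain's end. With the 4-(methoxycarbonyl)phenyl group as the other substituent on sulfur the step is drawn `COC(=O)c1ccc([S@:2]([CH2:6][CH:1]=[CH2:7])=[O:4])cc1>>COC(=O)c1ccc([S:2][O:4][CH2:7][CH:1]=[CH2:6])cc1`, and with the methoxymethyl group it is drawn `COC[S@@:2]([CH2:6][CH:1]=[CH2:7])=[O:4]>>COC[S:2][O:4][CH2:7][CH:1]=[CH2:6]`. In both drawings O4 reaches the chain end: C7-O4 forms and C6-S2 breaks. Along the chain C1-C6 rises to a double bond and C7-C1 drops to a single bond, while S2-O4 drops to a single bond. The reacting atoms S2, C6, C1, C7 and O4 form a ring of five atoms at the transition state.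

What differs is the one remaining group on S2. It stands directly on an atom that loses a bond, and it touches none of the three chain carbons. The aryl ring of one member carries its ester group at the position opposite sulfur; the other member has a methylene carrying a methoxy group. Does this exchange move the barrier, and by how much? Does it act at C6-S2, the bond on the atom carrying the group, or at C7-O4, on the other side of the ring?

How high is the barrier in each member? What follows is electronic energy at ωB97M-V/def2-TZVP on geometries from B3LYP-D3(BJ)/def2-SVP in the gas phase, with each barrier counted from the reactant at its lowest located minimum, wherever nothing else is named. In the calculation, going from the 4-(methoxycarbonyl)phenyl member to the methoxymethyl member raises the barrier in electronic energy above the reactant at its lowest located minimum at ωB97M-V/def2-TZVP//B3LYP-D3(BJ)/def2-SVP in the gas phase by 4.0 kcal/mol, from 23.9 kcal/mol to 27.9 kcal/mol.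

The transition states come next, bond by bond. By bond order is meant the Wiberg bond order in the IAO basis, at B3LYP-D3(BJ)/def2-SVP. The group stands on S2, and S2 is one end of C6-S2, the breaking bond. How far has that bond gone in each member, and how do the two forming and breaking bonds stand on average? The two members are about the same in the mean share of their change in bond order that the two forming and breaking bonds have made and the share of its change in bond order that C6-S2 has made, all at the transition state.

The forming bond C7-O4 starts at O4, the neighbour of S2. How far has it come? The share of its change in bond order that C7-O4 has made at the transition state of the 4-(methoxycarbonyl)phenyl member, 33%, is smaller than that at the transition state of the methoxymethyl member, 39%.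

Which of the two bonds is in front inside each member? Each member answers for itself: C6-S2 is further along than C7-O4 at the transition state of the 4-(methoxycarbonyl)phenyl member, and C6-S2 is further along than C7-O4 at the transition state of the methoxymethyl member. As for the place of the saddle point on the path, the transition state is central in both members.

How evenly do the two bonds share the change? The synchronicity at the transition state of the methoxymethyl member, 0.80, is larger than that at the transition state of the 4-(methoxycarbonyl)phenyl member, 0.73.

Where does the step end? Both products have O4 between S2 and C7, with the double bond now between C1 and C6. The calculation ends the step with a reaction energy for the 4-(methoxycarbonyl)phenyl member of 0.0 kcal/mol in electronic energy between the reactant and the product, each at its lowest located minimum at ωB97M-V/def2-TZVP//B3LYP-D3(BJ)/def2-SVP in the gas phase. For the other member the step comes to a reaction energy for the methoxymethyl member of -1.0 kcal/mol in electronic energy between the reactant and the product, each at its lowest located minimum at ωB97M-V/def2-TZVP//B3LYP-D3(BJ)/def2-SVP in the gas phase.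

A last question: how do the barriers look with the energy method that built the geometries? The barrier in electronic energy above the reactant at its lowest located minimum at B3LYP-D3(BJ)/def2-SVP in the gas phase for the methoxymethyl member, 15.3 kcal/mol, is higher than that for the 4-(methoxycarbonyl)phenyl member, 10.9 kcal/mol. In solution an allylic sulfoxide is as a rule more stable than its sulfenate, so that rearrangement usually runs slightly uphill.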